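We put the step on the board: `Clc1ccc(-c2cn[c:8]([N:4]=[N+:6]=[N-:9])[n:5]c2)cc1>>Clc1ccc(-c2cn[c:8]3[n:4][n:6][n:9][n:5]3c2)cc1`. The first thing the forecaster thought was that the azide on C8 should swing round until its end nitrogen N9 is captured by the neighbouring ring nitrogen N5.

The step drawn here, read from left to right, is an azide-tetrazole ring closure.

Let us read the drawing slowly before we go on. The left side has a six-membered ring with two nitrogens, and C8 stands between them, N5 being one of the two. The chain of N4, N6 and N9 hangs on C8 through N4. A chlorophenyl group stands on the ring carbon opposite C8. As drawn, N6 carries a formal plus and N9 a formal minus, and the right side shows neither charge. On the right side N5 and N9 are joined, so a five-membered ring of C8, N4, N6, N9 and N5 closes onto the six-membered ring. N5-N9 is the one new bond, and nothing is drawn as breaking.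

We follow the forecaster's thread from here. The forecaster pictured a pericyclic closure of six electrons, running from the lone pair on N5 through the azide. The forecaster reasoned that the electron-poor pyrimidine would leave that lone pair a modest nucleophile, and that the closure should be somewhat harder for it. It thought the remote chlorophenyl group should change little. The forecaster argued that the reactant would have to adopt the conformer with the azide turned toward N5, and that a small conformational cost might be folded into the barrier. The forecaster judged the barrier from these considerations and settled on a figure. At the saddle point the forecaster expected a long N5-N9 contact, with the bending of the azide and the shift of charge running ahead of the bond formation. It guessed a distance for that contact. It concluded that the transition state should be central, with the azide strongly bent and the new bond only partly made.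

Now the calculation speaks, and we need its terms on the board. Our convention: barriers are counted from the reactant at its lowest located minimum; unless something else is named they are given in electronic energy, in the gas phase, at M06-2X/def2-TZVP//B3LYP-D3(BJ)/def2-SVP.

We begin with the two ends of the step, where the calculation has a reaction energy of 3.3 kcal/mol in electronic energy between the separate, relaxed molecules of the two sides at M06-2X/def2-TZVP//B3LYP-D3(BJ)/def2-SVP in the gas phase. Between those ends, the path runs in one stage.

Now the climb itself, with several functionals side by side.

On the geometries optimised at B3LYP-D3(BJ)/def2-SVP, the saddle point's and those of the minima on both sides, the barrier in electronic energy above the reactant at its lowest located minimum in the gas phase comes to 25.0 kcal/mol at B3LYP-D3(BJ)/def2-SVP, 26.7 kcal/mol at M06-2X/6-311+G(d,p), 25.2 kcal/mol at PBE0-D3(BJ)/def2-SVP, 25.2 kcal/mol at ωB97X-D/6-311+G(d,p) and 27.7 kcal/mol at M06-2X/def2-TZVP. The blind forecast of 23.0 kcal/mol for the barrier in electronic energy above the reactant at its lowest located minimum at M06-2X/def2-TZVP//B3LYP-D3(BJ)/def2-SVP in the gas phase came out 4.7 kcal/mol too low.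

The medium is the next thing we ask about. Going from the gas phase to the SMD (solvation model based on density) continuum model of toluene at B3LYP-D3(BJ)/def2-SVP, in electronic energy, lowers the barrier, counted from the reactant at its lowest located minimum, by 1.7 kcal/mol. Going from the gas phase to the SMD (solvation model based on density) continuum model of acetonitrile at B3LYP-D3(BJ)/def2-SVP, in electronic energy, lowers the barrier, counted from the reactant at its lowest located minimum, by 3.1 kcal/mol.

Let us go to the new bond and take its geometry. Where the path finishes, the optimised structure has an N5-N9 distance of 1.35 Å at the product end of the path. At the saddle point we read an N5-N9 distance of 1.93 Å at the transition state. The forecast of 1.95 Å for N5-N9 came out 0.02 Å too long, which counts as a hit.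

For the electrons we need one more convention on the board: the bond orders are of Wiberg's kind, in the IAO basis and the charges are IAO charges, at B3LYP-D3(BJ)/def2-SVP. We look at the two atoms of the new contact in turn. The path has -0.33 e on N5 at the reactant end of the path and -0.19 e on N5 at the transition state. For the azide's end atom the calculation has -0.12 e on N9 at the reactant end of the path and -0.06 e on N9 at the transition state.

How far has each bond come at the saddle point? The structure carries an N5-N9 bond order of 0.48, a C8-N4 bond order of 1.21 and an N6-N9 bond order of 2.07. N5-N9 stands at 39% of its change in bond order. The blind forecast that the transition state would be central does not hold: this is an early transition state.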